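You start from the groups that sit on the reacting atoms in `CC[C:1](=O)[N:2](C)/[CH:8]=[N:6]/CC(C)C>>CC[C:1](=O)[N:6](CC(C)C)/[CH:8]=[N:2]/C`.

As drawn, from left to right, this step is a 1,3-shift of an acyl group between the two nitrogens of an amidine.

What does C1 carry? It is the carbonyl carbon of a propanoyl group, with an ethyl group, a doubly bonded oxygen and a single bond to N2. And N2? It bears a methyl group beside that acyl group, and its remaining bond runs to C8. What sits on C8? One hydrogen, a single bond to N2 and a double bond to N6. The isobutyl group stands on N6, which carries no acyl group in the reactant. How many atoms lie between the two nitrogens? One, and that atom is C8.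

Which bonds change? C1-N6 forms and C1-N2 breaks. N2-C8 rises to a double bond, and C8-N6 drops to a single bond. What is new in `CC[C:1](=O)[N:6](/[CH:8]=[N:2]/C)CC(C)C`? N6 now bears the acyl group beside its isobutyl group, and N2 now bears its methyl group and the double bond to C8.

Electronic energies in the gas phase, barriers from the reactant at its lowest located minimum; both levels on geometries from B3LYP-D3(BJ)/def2-SVP.

This step's barrier is 43.0 kcal/mol at M06-2X/def2-TZVP and 40.9 kcal/mol at ωB97M-V/def2-TZVP: it moves by -2.1 kcal/mol.

Computed alike, 86 steps of its class show a median move of -1.8 kcal/mol; eight of ten moves range from -2.2 kcal/mol to -1.4 kcal/mol: this step lies inside that span.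

For a next step of this class computed alike, add the class's median to its barrier at M06-2X/def2-TZVP and allow 0.4 kcal/mol either way for the barrier at ωB97M-V/def2-TZVP: no fewer than eight of ten counted steps lay within the allowance.

If nothing is added, this step's barrier at M06-2X/def2-TZVP is 2.1 kcal/mol off the one at ωB97M-V/def2-TZVP; the class's median added gives a sum of 41.2 kcal/mol, 0.3 kcal/mol away: within the allowance.

None of the 86 steps counted is this step.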